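A ring of five atoms is where the bonds change, so I put the step in front of me. As drawn, it reads `[N-:2]=[N+:3]=[O:8].c1coc(C[C:5]#[CH:4])n1>>c1coc(C[c:5]2[o:8][n:3][n:2][cH:4]2)n1`. As drawn, from left to right, this step is a 1,3-dipolar cycloaddition of nitrous oxide to an alkyne. Partner A is `[N-:2]=[N+:3]=[O:8]`, which bears N2, N3 and O8, and partner B is `[CH:4]#[C:5]Cc1ncco1`, which bears C4 and C5.

I walk round the new ring in the product. N2 is joined to N3, N3 to O8, O8 to C5, C5 to C4, and C4 back to N2. Two of these links are new: O8-C5 forms, and N2-C4 forms. Nothing is drawn as breaking. O8-N3, N3-N2 and C5-C4 stay in the ring. Now the substituents. C4 carries a hydrogen. C5 carries a methylene group. That methylene group leads to a second ring. This second ring has five atoms, with one oxygen and one nitrogen among them, and the drawing leaves it untouched.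

My questions are plain. How long are the new bonds at the saddle point? What has happened to the bonds already there? Which partner gives electrons? How high is the climb, and where does it end?

I go to the saddle point, which has a single imaginary frequency of 496i cm-1. The optimised structure has lengths of 2.16 Å for O8-C5 and 2.02 Å for N2-C4 at the transition state. The product has an O8-C5 distance of 1.33 Å at the product end of the path and an N2-C4 distance of 1.37 Å.

Lengths give me one view, and I want a second. By bond order is meant the Wiberg bond order in the IAO basis, by charge the IAO charge, at B3LYP-D3(BJ)/def2-SVP. The bond order of O8-C5 at the transition state, 0.27, is smaller than that of N2-C4, 0.39. How far along the way does that put each new bond? O8-C5 has covered 22% of the way to its product bond order at the transition state, and N2-C4 has covered 31% of the way to its product bond order. On average the two forming bonds stand at 27% of their change in bond order. I take the position of the saddle point from this calculation: this is an early transition state. The path has a single stage.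

Now the bonds already there. The saddle point shows an O8-N3 bond order of 1.43 at the transition state, an N3-N2 bond order of 2.12 and a C5-C4 bond order of 2.48.

Next, the electrons. Partner B has given up 0.10 e of charge at the transition state, and partner A has taken up 0.10 e of charge at the transition state.

That leaves the energy. The setting, unless another is named: electronic energy, ωB97M-V/def2-TZVP//B3LYP-D3(BJ)/def2-SVP, the gas phase, with a barrier measured from the complex of the two partners. The calculation gives a barrier of 30.7 kcal/mol above the complex of the two partners, in electronic energy at ωB97M-V/def2-TZVP//B3LYP-D3(BJ)/def2-SVP in the gas phase. For the end of the step, I take from it a reaction energy that comes to -44.1 kcal/mol between the minima at the two ends of the path, in electronic energy at ωB97M-V/def2-TZVP//B3LYP-D3(BJ)/def2-SVP in the gas phase.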